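The bonds to be made and broken are read from the labelled reaction `[CH:4]#[N+:6][CH2-:1].CO/[CH:7]=[CH:8]/C=O>>CO[C@H:7]1[CH:4]=[N:6][CH2:1][C@@H:8]1C=O`. As drawn, from left to right, this step is a 1,3-dipolar cycloaddition of a nitrile ylide to an alkene. Two bonds form, C4-C7 and C1-C8, and no bond breaks. In the nitrile ylide `[CH:4]#[N+:6][CH2-:1]`, C4 carries one hydrogen and is triply bonded to N6, which bears the positive charge; N6 is singly bonded to C1, a methylene end with the negative charge. The alkene `CO/[CH:7]=[CH:8]/C=O` has a methoxy group on C7, a formyl group on C8 and one hydrogen on each of these two carbons. C7-C8 drops to a single bond. The carbon-nitrogen triple bond becomes a double bond. The product `CO[C@H:7]1[CH:4]=[N:6][CH2:1][C@@H:8]1C=O` is a neutral five-membered ring, and C7 and C8 are stereocentres in it as drawn. Barriers are told in electronic energy, at B3LYP-D3(BJ)/def2-SVP; each barrier stands above the separated molecules; a solvent model enters by single points alone, on the geometries optimised in the gas phase. This step's barrier stands at 5.3 kcal/mol in the gas phase and at 6.1 kcal/mol in a conductor-like polarizable continuum model of acetonitrile: the change of medium shifts the barrier by +0.8 kcal/mol. In the class as counted, 166 steps, a median shift of +1.8 kcal/mol is found, and a span of +0.8 kcal/mol to +2.7 kcal/mol for eight of ten; this step belongs to those counted and lies at the lower edge of that span. For a further step that belongs to this class, add 1.8 kcal/mol to its barrier in the gas phase to estimate the one in the conductor-like model of acetonitrile; that estimate has a margin of 1.0 kcal/mol (so far does the span reach from its median); that margin is on the change of medium alone; the margin of this class is larger than half of its median shift (1.0 kcal/mol against 1.8 kcal/mol): in eight of ten counted steps the barrier shifts the same way, by +0.8 kcal/mol at one end and +2.7 kcal/mol at the other. On the present step 5.3 kcal/mol plus 1.8 kcal/mol comes out at 7.1 kcal/mol; in the conductor-like model of acetonitrile the calculation finds 6.1 kcal/mol, so that 1.0 kcal/mol lies between the two, inside the margin; without the 1.8 kcal/mol of the rule the gap is 0.8 kcal/mol, the smaller of the two: here the 1.8 kcal/mol takes the estimate further off.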